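For `O=[C:3]1[CH2:5][CH2:1][C@@H:7]1F>>O=[C:3]=[CH2:5].F[CH:7]=[CH2:1]`, what barrier does the calculation give, where does this step stand in its class, and what allowance does that leave for a next step? The step drawn here, read from left to right, is a [2+2] cycloreversion of a cyclobutanone to a ketene and an alkene. C5-C1 and C7-C3 are the two bonds that break, and no bond forms between atoms that start apart. The reactant `O=[C:3]1[CH2:5][CH2:1][C@@H:7]1F` has a four-membered ring of C3, C5, C1 and C7, with C3 as the carbonyl carbon. C5 and C1 are methylene carbons, and C7 bears one hydrogen and the fluorine as the one stereocentre drawn. In the ketene `[CH2:5]=[C:3]=O`, C5-C3 rises to a double bond, and C3 now carries two double bonds. In the alkene `[CH2:1]=[CH:7]F`, C1-C7 rises to a double bond, and C7 is a stereocentre no more. Barriers from the reactant at its lowest located minimum, in electronic energy, in the gas phase, on geometries optimised at B3LYP-D3(BJ)/def2-SVP. This step's barrier reads 52.9 kcal/mol at B3LYP/def2-SVP and 52.3 kcal/mol at B3LYP-D3(BJ)/def2-SVP, a move by -0.6 kcal/mol. The class's own record, 44 steps computed alike: a median move of -0.8 kcal/mol, eight of ten from -1.3 kcal/mol to -0.3 kcal/mol: this step lies inside that span. Take the barrier at B3LYP/def2-SVP of a next step computed alike and add the median of its class; the barrier at B3LYP-D3(BJ)/def2-SVP should lie within 0.5 kcal/mol of that: of the steps counted, eight of ten or more bear that out. If nothing is added, this step's barrier at B3LYP/def2-SVP is 0.6 kcal/mol off the one at B3LYP-D3(BJ)/def2-SVP; adding the median gives 52.1 kcal/mol and leaves 0.2 kcal/mol: within the allowance. This step is one of the 44 steps counted.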